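Which bonds change in `C[Si](C)(C)[N:1]=[N+:7]=[N-:2].C1[CH:4]=[CH:3]1>>C[Si](C)(C)[N:1]1[N:7]=[N:2][C@@H:3]2C[C@H:4]12`, and how far does the barrier of this step differ from one setting to another?

The ring of atoms in which the bonds change has five members at the saddle point: N1, N7 and N2 of the azide and C3 and C4 of the alkene. The azide supplies three atoms and the alkene supplies two. In the azide, a chain of three nitrogens, N1 carries the trimethylsilyl group, the middle atom N7 bears the formal plus charge and the terminal atom N2 bears the formal minus charge. Both links of this chain, N1-N7 and N7-N2, are drawn as double bonds.

The other partner is cyclopropene, a three-membered ring of C3, C4 and a methylene carbon, with its double bond between C3 and C4. Each of these two carbons carries one hydrogen. The connectivity as drawn makes C3 and C4 equivalent, so both ways of pairing the azide ends with the alkene carbons give the same connectivity.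

Now read across the arrow. N1-C4 forms, and N2-C3 forms in the same step. N1-N7 drops to a single bond. C4-C3 drops to a single bond. The formal charges on N7 and N2 are gone in the product, which is drawn with a double bond between N7 and N2. The product has two rings: a five-membered ring of three nitrogens and two carbons, fused along C4-C3 to the three-membered ring. The trimethylsilyl group stays on N1, and the methylene carbon still bridges C3 and C4.

Each number in a solvent rests on single points at the gas-phase geometries, in electronic energy at B3LYP-D3(BJ)/def2-SVP, and is set against the gas phase; the barrier is counted from the complex of the two partners; up to 0.5 kcal/mol counts as about the same. The point in question is the saddle point on the way from the two partners to this fused product. The calculation assigns this step a barrier of 15.9 kcal/mol in the gas phase. The conductor-like model raises the barrier by 0.5 kcal/mol in acetonitrile and raises it by 0.3 kcal/mol in toluene: both count as about the same as in the gas phase. SMD raises the barrier by 0.1 kcal/mol in acetonitrile and lowers it by 0.1 kcal/mol in toluene: both count as about the same as in the gas phase. For each solvent the two continuum models, the conductor-like one and SMD, give barriers within 0.5 kcal/mol of each other. Charges are IAO charges. The labelled atoms are the azide nitrogens N1, N7 and N2 and the alkene carbons C3 and C4: at them N1-C4 and N2-C3 form, N1-N7 drops to a single bond, C4-C3 drops to a single bond, and N7-N2 is drawn double on both sides. Signs aside, the labelled atoms bear 0.24 e less charge at the transition state than at the reactant end of the path. In every 100 steps computed alike whose labelled atoms bear over 0.10 e less charge, signs aside, at the transition state, acetonitrile in the conductor-like model lowers the barrier in 31, raises it in 33 and leaves it about the same in 36: this step belongs to the 36 with about the same barrier; in SMD acetonitrile leaves this step's barrier about the same.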